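`C[C@H:1]1[C:6](=O)[CH:3]=[C:2]1c1ccc(Cl)cc1>>C/[CH:1]=[C:2](/c1ccc(Cl)cc1)[CH:3]=[C:6]=O`

`C[C@@H:1]1[C:6](=O)[CH:3]=[C:2]1c1c(F)c(F)c(F)c(F)c1F>>C/[CH:1]=[C:2](/c1c(F)c(F)c(F)c(F)c1F)[CH:3]=[C:6]=O`

Read from left to right, both reactions drawn here are of one class: each is an electrocyclic ring opening of a cyclobutenone to a vinylketene.

One group changes between these two drawings, the aryl group on C2: the 4-chlorophenyl member carries a benzene ring with a chlorine opposite its link to C2, and the pentafluorophenyl member carries a benzene ring with fluorine on all five free positions. Each starting molecule is a cyclobutenone, a ring of four carbons that holds one ketone carbonyl and one carbon-carbon double bond. Going round that ring, C1 bears a hydrogen and the methyl group, C6 is the carbonyl carbon, C3 bears a hydrogen, and C2 bears the aryl group. C3 and C2 share the ring double bond.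

In both reactions one bond breaks, C6-C1, and the ring opens there. No bond forms between atoms that were apart. C2-C1 rises to a double bond, C3-C2 drops to a single bond, and C6-C3 rises to a double bond.

The changed group sits on C2, an atom shared by C2-C1 and C3-C2. C2 is directly bonded to C1, one end of the bond that breaks, and the group sits on neither end of that bond.

Each product is an open-chain vinylketene with its aryl group still on C2. C6 and its oxygen are the ketene end of the chain, and the methyl group on C1 is the other end.

Each structure is the one optimised at B3LYP-D3(BJ)/def2-SVP, whatever the level of its energy; either member's barrier starts from the reactant at its lowest located minimum; the numbers compared are electronic energies in the gas phase; which barrier is the lower is said only for gaps over 1.0 kcal/mol.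

At M06-2X/def2-TZVP, the 4-chlorophenyl member has a barrier of 30.5 kcal/mol and the pentafluorophenyl member one of 32.8 kcal/mol; the 4-chlorophenyl member's is the lower by 2.3 kcal/mol.

The 4-chlorophenyl member comes to a barrier of 31.3 kcal/mol at ωB97M-V/def2-TZVP, the pentafluorophenyl member to one of 33.7 kcal/mol: the two lie 2.4 kcal/mol apart, and the 4-chlorophenyl member has the lower barrier.

With the change of level the 4-chlorophenyl member's barrier moves by +0.8 kcal/mol and the pentafluorophenyl member's by +0.9 kcal/mol; the pentafluorophenyl member's barrier less the 4-chlorophenyl member's makes a gap of +2.3 kcal/mol before the change and of +2.4 kcal/mol after, a move of 0.1 kcal/mol.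

With 350 pairs of 307 reactions of this class counted, by size, the median move is 0.8 kcal/mol for a barrier and 0.2 kcal/mol for a gap, and eight gaps of ten move by 0.4 kcal/mol or less; the order that is called at M06-2X/def2-TZVP, in 223 pairs, stands at ωB97M-V/def2-TZVP in 205, is turned round in none and is too close to call in 18; this pair is among those counted.

Should a further pair of this class come up, take the gap at M06-2X/def2-TZVP as the estimate of the gap at ωB97M-V/def2-TZVP, usually to within 0.4 kcal/mol; the barriers themselves move at least twice as far: 0.8 kcal/mol in the median against 0.2 kcal/mol; these numbers leave aside how near either level comes to the truth.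

Worked on this pair: a move of 0.1 kcal/mol, within the 0.4 kcal/mol that eight of ten keep; the order of the two holds, with the 4-chlorophenyl member the lower at M06-2X/def2-TZVP as at ωB97M-V/def2-TZVP.

How often such an estimate holds was counted on some computed cases of the class; for further cases it may hold less often.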